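Let us read the groups off the board: `COc1ccc([C:9]#[N+:7][CH2-:8])cc1.FC(F)(F)C[C:1]#[CH:2]>>COc1ccc([C:9]2=[N:7][CH2:8][C:1](CC(F)(F)F)=[CH:2]2)cc1`. On C9 sits a para-methoxyphenyl group. N7 links C9 to C8, and C8 is a bare methylene end with the formal negative charge, next to the formal positive charge on N7. On the alkyne, C2 carries a hydrogen, and C1 carries a methylene that bears the trifluoromethyl group. Two bonds form, C9-C2 and C8-C1. The product ring has five atoms, and we see C2-C1 and C9-N7, both triple bonds before, drawn as double bonds in it.

As drawn, from left to right, this step is a 1,3-dipolar cycloaddition of a nitrile ylide to an alkyne.

The forecaster reasoned that nitrile ylides would rank among the most reactive dipoles, with high frontier orbitals and easy distortion toward the transition state. It reasoned that the methoxyphenyl group on C9 would make the dipole an even better donor. The forecaster expected the alkyne to pay something for bending, and it expected a barrier that stays low but does not vanish. One would expect a strongly downhill step as well. The forecaster reasoned that two sigma bonds would replace two pi bonds. It reasoned that the high-energy dipole would be consumed, and that the triple bond would become a double bond. It thought the conjugated aryl imine of the product would add to the gain.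

For energies we agree on one convention: the level is ωB97M-V/def2-TZVP//B3LYP-D3(BJ)/def2-SVP in the gas phase and the energies are given in electronic energy, unless something else is named; a barrier is counted from the separated molecules. The climb to the saddle point comes out as a 7.3 kcal/mol barrier in electronic energy above the separated molecules at ωB97M-V/def2-TZVP//B3LYP-D3(BJ)/def2-SVP in the gas phase. The blind forecast of 9.0 kcal/mol for the barrier in electronic energy above the separated molecules at ωB97M-V/def2-TZVP//B3LYP-D3(BJ)/def2-SVP in the gas phase came out 1.7 kcal/mol too high, which counts as a hit.

Now we ask where the count begins. The two partners also form a complex, and from that complex the calculation gives an 11.3 kcal/mol barrier in electronic energy above the complex of the two partners at ωB97M-V/def2-TZVP//B3LYP-D3(BJ)/def2-SVP in the gas phase. Counted from the complex of the two partners the barrier in electronic energy at B3LYP-D3(BJ)/def2-SVP in the gas phase is 5.2 kcal/mol higher than counted from the separated molecules. The depth of the complex is no sharp number here: in a double-zeta basis close partners borrow each other's basis functions, and that lowers both the complex and the transition state by a few kcal/mol against the separated molecules.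

Next we turn to the level of theory. Keeping the structures of the saddle point and of the minima on both sides as B3LYP-D3(BJ)/def2-SVP gave them, the barrier in electronic energy above the separated molecules in the gas phase is 4.5 kcal/mol at B3LYP-D3(BJ)/def2-SVP, 6.7 kcal/mol at M06-2X/6-311+G(d,p), 5.5 kcal/mol at M06-2X/6-31G(d), 7.6 kcal/mol at M06-2X/def2-TZVP and 7.3 kcal/mol at ωB97M-V/def2-TZVP. On the board we add that going from B3LYP-D3(BJ)/def2-SVP to M06-2X/def2-TZVP//B3LYP-D3(BJ)/def2-SVP, in electronic energy in the gas phase, raises the barrier, counted from the separated molecules, by 3.1 kcal/mol. We add too that going from B3LYP-D3(BJ)/def2-SVP to M06-2X/6-311+G(d,p)//B3LYP-D3(BJ)/def2-SVP, in electronic energy in the gas phase, raises the barrier, counted from the separated molecules, by 2.2 kcal/mol.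

Now we bring in the continuum solvents. For the first solvent, going from the gas phase to a conductor-like polarizable continuum model of acetonitrile at B3LYP-D3(BJ)/def2-SVP, in electronic energy, raises the barrier, counted from the separated molecules, by 1.2 kcal/mol, and going from the gas phase to the SMD (solvation model based on density) continuum model of acetonitrile at B3LYP-D3(BJ)/def2-SVP, in electronic energy, raises the barrier, counted from the separated molecules, by 1.4 kcal/mol. For the second solvent, going from the gas phase to a conductor-like polarizable continuum model of toluene at B3LYP-D3(BJ)/def2-SVP, in electronic energy, moves the barrier, counted from the separated molecules, by 0.7 kcal/mol, which counts as about the same, and going from the gas phase to the SMD (solvation model based on density) continuum model of toluene at B3LYP-D3(BJ)/def2-SVP, in electronic energy, raises the barrier, counted from the separated molecules, by 1.1 kcal/mol.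

Where does the step lead? The step has a -92.6 kcal/mol reaction energy in electronic energy between the minima at the two ends of the path at ωB97M-V/def2-TZVP//B3LYP-D3(BJ)/def2-SVP in the gas phase. We also note a -89.0 kcal/mol reaction energy in electronic energy between the minima at the two ends of the path at B3LYP-D3(BJ)/def2-SVP in the gas phase. We then read a -97.3 kcal/mol reaction energy in electronic energy between the separate, relaxed molecules of the two sides at ωB97M-V/def2-TZVP//B3LYP-D3(BJ)/def2-SVP in the gas phase. The blind forecast of -70.0 kcal/mol for the reaction energy in electronic energy between the separate, relaxed molecules of the two sides at ωB97M-V/def2-TZVP//B3LYP-D3(BJ)/def2-SVP in the gas phase came out 27.3 kcal/mol too high.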